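`CC/[CH:6]=[N+:5](/C)[CH2-:7].C/[CH:10]=[CH:1]\CC#N`

Both reactions use the same alkene, `C/[CH:10]=[CH:1]\CC#N`, in which C1 bears the cyanomethyl chain and C10 bears a methyl group. Both also use the same three-atom frame: N5 carries a methyl group and a positive formal charge, is double-bonded to C6, and is joined to the methylene end C7, which carries the negative formal charge. The ethyl member is drawn as `CC/[CH:6]=[N+:5](/C)[CH2-:7].C/[CH:10]=[CH:1]\CC#N>>CC[C@@H:6]1[N:5](C)[CH2:7][C@@H:10](C)[C@H:1]1CC#N`. C6-C1 and C7-C10 form, C1-C10 and N5-C6 each drop to a single bond, and a ring of five atoms closes through N5.

One group differs, and it sits on C6. The ethyl member has an ethyl group there, and the acetyl member, `[CH2-:7]/[N+:5](C)=[CH:6]\[C:3](C)=[O:4]`, has an acetyl group. C6 gains a bond in this step, and the change therefore sits directly on a reacting atom. What does it do to the barrier? And does it reach C6-C1 alone, or C7-C10 as well?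

The barrier comes first. For the energies, unless the sentence names something else, read every energy as electronic energy at ωB97M-V/def2-TZVP on geometries from B3LYP-D3(BJ)/def2-SVP in the gas phase and every barrier as measured from the separated molecules. The members are compared by their endo transition states, and the exo ones are left out. Across the pair, from the acetyl member to the ethyl member the barrier in electronic energy above the separated molecules at ωB97M-V/def2-TZVP//B3LYP-D3(BJ)/def2-SVP in the gas phase goes down by 4.7 kcal/mol, from 5.4 kcal/mol to 0.7 kcal/mol.

Next come the transition states, and C6-C1 is the bond to ask about, at the carbon that carries the changed group. How long is it in each member? In the calculation, C6-C1 at the transition state of the ethyl member, 2.48 Å, is shorter than that bond at the transition state of the acetyl member, 2.54 Å. For the bonds, bond orders are Wiberg bond orders in the IAO basis, at B3LYP-D3(BJ)/def2-SVP. As for how far this bond has come, the share of its change in bond order that C6-C1 has made at the transition state of the acetyl member, 24%, and that at the transition state of the ethyl member, 24%, are about the same.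

C7-C10 forms at the other end of the frame, with N5 between C7 and the changed carbon. Does the change reach this bond? The optimised structures have it that C7-C10 at the transition state of the acetyl member, 2.14 Å, is shorter than that bond at the transition state of the ethyl member, 2.43 Å, and the share of its change in bond order that C7-C10 has made at the transition state of the acetyl member, 42%, is larger than that at the transition state of the ethyl member, 26%.

Which of the two new bonds has come further inside each member? For one member, at the transition state of the ethyl member, C7-C10 and C6-C1 are about equally far along. For the other, at the transition state of the acetyl member, C6-C1 is less advanced than C7-C10. And where on the path do these structures stand? The transition state is early in both members.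

Where does each step end, once the ring has closed? The reaction energy in electronic energy between the separate, relaxed molecules of the two sides at ωB97M-V/def2-TZVP//B3LYP-D3(BJ)/def2-SVP in the gas phase for the ethyl member, -72.9 kcal/mol, is lower than that for the acetyl member, -58.6 kcal/mol. A second pair of barriers belongs here as well: the barrier in electronic energy above the separated molecules at B3LYP-D3(BJ)/def2-SVP in the gas phase for the ethyl member, -3.2 kcal/mol, is lower than that for the acetyl member, 0.3 kcal/mol.

Does the C7-C10 distance at the transition state go along with the barrier here?

In this pair the lower barrier in electronic energy above the separated molecules at ωB97M-V/def2-TZVP//B3LYP-D3(BJ)/def2-SVP in the gas phase goes with the longer C7-C10 distance at the transition state.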